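Good, let us start with the molecule on the left, `[CH2:5]=[C:1]([CH2:4][O:6][S@@:7](C)=O)OC(=O)OC`. Take the central carbon, C1. It carries three things: the oxygen of a methyl carbonate group, a double bond to the methylene end C5, and a second methylene, C4. What hangs on C4? The oxygen O6, and O6 leads on to the sulfur S7, which bears a methyl group and a doubly bonded oxygen of its own. So you have a chain of three carbons, C5, C1 and C4, with the sulfur group tied through O6 to one end of it and the other end open.

Now the whole step, with its labels: `COC(=O)O[C:1](=[CH2:5])[CH2:4][O:6][S@@:7](C)=O>>COC(=O)O[C:1]([CH2:5][S@:7](C)(=O)=[O:6])=[CH2:4]`. The step drawn here, read from left to right, is a [2,3] rearrangement of an allyl sulfinate to an allyl sulfone.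

Compare the two sides of that drawing, and you can name the changes yourself. C5-S7 forms, so the methylene end C5 is bound to sulfur on the right. C4-O6 breaks. C1-C4 rises to a double bond, C5-C1 drops to a single bond, and O6-S7 rises to a double bond. On the right, then, S7 holds two doubly bonded oxygens, its methyl group and C5, and the carbonate group stays on C1 throughout. Count the atoms that take part: C1, C4, O6, S7 and C5. At the transition state they form a ring of five atoms.

You can take what is still open as it comes on the way. For the numbers ahead, unless something else is named, an energy here is an electronic energy at B3LYP-D3(BJ)/def2-SVP in the gas phase, and a barrier is counted from the minimum at the reactant end of the path. Also, by bond order is meant the Wiberg bond order in the IAO basis, by charge the IAO charge.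

Keep your eye on C5-S7 and C4-O6 as you walk along the path: at 2% of the stretch of the path in which the bonds change the electronic energy at B3LYP-D3(BJ)/def2-SVP in the gas phase is 18.4 kcal/mol above the minimum at the reactant end of the path, with C5-S7 at 2.68 Å (bond order 0.05), C4-O6 at 1.51 Å (0.89).

Where does the transition state lie? The transition state lies at 35% of the stretch of the path in which the bonds change. How high is it? The climb comes out as a 36.7 kcal/mol barrier in electronic energy above the minimum at the reactant end of the path at B3LYP-D3(BJ)/def2-SVP in the gas phase. Right beside it stands a 37.6 kcal/mol barrier in electronic energy above the minimum at the reactant end of the path at ωB97M-V/def2-TZVP//B3LYP-D3(BJ)/def2-SVP in the gas phase.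

How far have the two bonds come at that point? The two forming and breaking bonds have made 47% of their change in bond order at the transition state, on average: by that measure (under 40% early, over 60% late) it is central; where it lies on the way, in per cent of the stretch, is another measure.

Do C5-S7 and C4-O6 change together, or one after the other? Along the path C5-S7 lags behind C4-O6. In figures, C4-O6 reaches half of its change at 29% of the stretch of the path in which the bonds change, and C5-S7 reaches half of its change at 52% of that stretch. The path runs in one stage.

Now return to C5 and S7, and to C4 and O6: at 74% of the stretch of the path in which the bonds change the electronic energy at B3LYP-D3(BJ)/def2-SVP in the gas phase is 23.5 kcal/mol above the minimum at the reactant end of the path, with C5-S7 at 2.16 Å (bond order 0.54), C4-O6 at 2.49 Å (0.06). At 74% of that stretch the path is not yet at its end: the energy there lies 19.9 kcal/mol above the minimum at the product end of the path. The step as a whole carries a 3.6 kcal/mol reaction energy in electronic energy between the minima at the two ends of the path at B3LYP-D3(BJ)/def2-SVP in the gas phase. Oxidised sulfur needs a larger basis than def2-SVP. B3LYP-D3(BJ)/def2-SVP puts this step's reaction energy too high: on the same geometries ωB97M-V/def2-TZVP gives -11.6 kcal/mol. In electronic energy the step is therefore downhill, not uphill.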